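Start with the drawing and the groups on its reacting atoms: `C[C:8]#[N+:4][S-:2].C[C:6](C)=[CH:7]C=O>>C[C:8]1=[N:4][S:2][C@H:7](C=O)[C:6]1(C)C`. C6 carries two methyl groups, and C7 carries a hydrogen and the aldehyde group. C8 carries one methyl group and is tied through N4 to S2. As drawn, from left to right, this step is a 1,3-dipolar cycloaddition of a nitrile sulfide to an alkene. Partner A is `C[C:8]#[N+:4][S-:2]`, which bears S2, N4 and C8, and partner B is `C[C:6](C)=[CH:7]C=O`, which bears C6 and C7.

What has to change? Two new bonds form, C8-C6 and S2-C7. C8-N4 goes from a triple to a double bond as drawn, and C6-C7 drops to a single bond. The product is a five-membered ring.

What would you make of these groups with only the drawing in hand? From the structures one would expect the two methyl groups on C6 to stand in the way of C8, and that bond should lag. The forecaster reasoned that the aldehyde group on C7 draws electrons from the double bond. The forecaster reasoned that S2 is the softer, more nucleophilic end of partner A, and that its path to C7 is open. The forecaster concluded that S2-C7 would be further along than C8-C6. The forecaster judged that the large sulfur atom would leave S2-C7 long all the same, with C8-C6 long as well. The forecaster expected the methyl groups on C6 and the cost of distorting partner B to raise the barrier above that of a simple alkene.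

So what does the transition state look like? The optimised structure has lengths of 2.19 Å for C8-C6 and 2.74 Å for S2-C7 at the transition state. The forecast of 2.30 Å for C8-C6 is 0.11 Å longer than the calculated value and counts as a hit. For the sulfur contact, the forecast of 2.40 Å for S2-C7 is 0.34 Å shorter than the calculated value. What are these bonds heading for? The path closes at C8-C6 at 1.54 Å at the product end of the path and S2-C7 at 1.87 Å. The path runs in one stage, with a single imaginary frequency of 359i cm-1 at the saddle point.

How far has each bond come? A word on terms: by bond order is meant the Wiberg bond order in the IAO basis, by charge the IAO charge, at B3LYP-D3(BJ)/def2-SVP. C8-C6 has made 34% of its change in bond order at the transition state, and S2-C7 has made 24% of its change in bond order. The drawn multiple bonds stand at a bond order of 2.15 for C8-N4 and a bond order of 1.47 for C6-C7. On average the two forming bonds stand at 29% of their change in bond order, and the transition state is early. On the relative progress of the two forming bonds, the blind forecast that S2-C7 would be further along than C8-C6 at the transition state has the numbers leaning against it: they put C8-C6 ahead, though not by enough on every measure for a firm call.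

Which partner gives electrons? Partner A has given up 0.09 e of charge at the transition state, and partner B has taken up 0.09 e of charge at the transition state.

Now, how high is the climb? Note the convention first: energies are given in electronic energy at ωB97M-V/def2-TZVP//B3LYP-D3(BJ)/def2-SVP in the gas phase, unless something else is named, and a barrier is counted from the separated molecules. For this step the calculation arrives at a barrier in electronic energy above the separated molecules at ωB97M-V/def2-TZVP//B3LYP-D3(BJ)/def2-SVP in the gas phase that comes to 11.0 kcal/mol. The blind forecast of 15.0 kcal/mol for the barrier in electronic energy above the separated molecules at ωB97M-V/def2-TZVP//B3LYP-D3(BJ)/def2-SVP in the gas phase lies 4.0 kcal/mol over the calculated value. What does it cost to bend each partner into shape? The electronic distortion energy of partner A at B3LYP-D3(BJ)/def2-SVP in the gas phase, 16.1 kcal/mol, is larger than that of partner B, 8.9 kcal/mol. The 16.1 kcal/mol of electronic energy to distort partner A, the 8.9 kcal/mol of electronic energy to distort partner B and the electronic interaction energy of -19.2 kcal/mol between them add up to the barrier of 5.8 kcal/mol in electronic energy above the separated molecules at B3LYP-D3(BJ)/def2-SVP in the gas phase.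

And where does the step end? It closes with a reaction energy of -46.4 kcal/mol in electronic energy between the separate, relaxed molecules of the two sides at ωB97M-V/def2-TZVP//B3LYP-D3(BJ)/def2-SVP in the gas phase.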